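In `C#CC[N+:1](C)(C)[CH3:2]` the positively charged nitrogen N1 bears four carbon groups: the methyl carbon C2, two further methyl groups and a propargyl group, which ends in a carbon-carbon triple bond. Besides N1, C2 carries three hydrogens. The partner `C[O-:3]` is a small anion with its negative charge on O3 and one methyl group on that oxygen. The whole change is written `C[O-:3].C#CC[N+:1](C)(C)[CH3:2]>>C[O:3][CH3:2].C#CC[N:1](C)C`. The step drawn here, read from left to right, is a bimolecular nucleophilic substitution at an onium salt by an anion. O3-C2 forms and C2-N1 breaks, so an anion and a cation go in and two neutral molecules come out.

From the structures alone, the forecaster reasoned that methoxide was a strongly basic oxygen anion and that an open methyl carbon was the best possible target. The forecaster argued that the propargyl group should make the amine a somewhat better leaving group than a plain trialkylamine. It reasoned that charge would vanish along the path and that a polar medium would strongly favour the separated ions. The forecaster expected those ions to gain more from the medium than the transition state. The charges of that transition state should be spread out, and a real barrier should remain. The new carbon-oxygen bond and the neutral amine should pull the reaction downhill, and the medium should offset that pull in part.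

Now for how high the climb is. The setting, unless another is named: electronic energy, ωB97M-V/def2-TZVP//B3LYP-D3(BJ)/ma-def2-SVP (with p functions on hydrogen), a conductor-like polarizable continuum model of acetonitrile, with a barrier measured from the separated molecules; the geometries were optimised in that medium too. The calculation finds a 9.7 kcal/mol barrier above the separated molecules, in electronic energy at ωB97M-V/def2-TZVP//B3LYP-D3(BJ)/ma-def2-SVP (with p functions on hydrogen) in a conductor-like polarizable continuum model of acetonitrile. The blind forecast of 18.0 kcal/mol for the barrier in electronic energy above the separated molecules at ωB97M-V/def2-TZVP//B3LYP-D3(BJ)/ma-def2-SVP (with p functions on hydrogen) in a conductor-like polarizable continuum model of acetonitrile lies 8.3 kcal/mol over the calculated value.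

That is the bare electronic figure, and a chemist planning a reaction will want the other kinds of energy beside it. The first correction is zero-point energy, and with it the step stands at a 9.3 kcal/mol barrier above the separated molecules, in electronic energy with zero-point energy at ωB97M-V/def2-TZVP//B3LYP-D3(BJ)/ma-def2-SVP (with p functions on hydrogen) in a conductor-like polarizable continuum model of acetonitrile. Enthalpy comes next, with a 9.5 kcal/mol barrier above the separated molecules, in enthalpy at ωB97M-V/def2-TZVP//B3LYP-D3(BJ)/ma-def2-SVP (with p functions on hydrogen) in a conductor-like polarizable continuum model of acetonitrile. Free energy is the following stop, and the barrier, counted from the separated molecules, rises by 8.7 kcal/mol when free energy (harmonic, 1 atm) takes the place of electronic energy at B3LYP-D3(BJ)/ma-def2-SVP (with p functions on hydrogen) in a conductor-like polarizable continuum model of acetonitrile. Treating the low modes after Grimme, the calculation reaches a 19.1 kcal/mol barrier above the separated molecules, in free energy (low modes after Grimme, 1 atm) at ωB97M-V/def2-TZVP//B3LYP-D3(BJ)/ma-def2-SVP (with p functions on hydrogen) in a conductor-like polarizable continuum model of acetonitrile.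

The standard state of a free energy for dissolved molecules is the reference concentration or pressure at which each species is taken to be present. Changing that reference with the harmonic treatment leaves a 16.5 kcal/mol barrier above the separated molecules, in free energy (harmonic, 1 M) at ωB97M-V/def2-TZVP//B3LYP-D3(BJ)/ma-def2-SVP (with p functions on hydrogen) in a conductor-like polarizable continuum model of acetonitrile. With the low modes after Grimme at that standard state, the calculation lands on a 17.3 kcal/mol barrier above the separated molecules, in free energy (low modes after Grimme, 1 M) at ωB97M-V/def2-TZVP//B3LYP-D3(BJ)/ma-def2-SVP (with p functions on hydrogen) in a conductor-like polarizable continuum model of acetonitrile.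

What remains is where the step leads. The path shows a reaction energy of -18.8 kcal/mol between the minima at the two ends of the path, in electronic energy at B3LYP-D3(BJ)/ma-def2-SVP (with p functions on hydrogen) in a conductor-like polarizable continuum model of acetonitrile. The path also has a reaction energy of -21.9 kcal/mol between the minima at the two ends of the path, in electronic energy at ωB97M-V/def2-TZVP//B3LYP-D3(BJ)/ma-def2-SVP (with p functions on hydrogen) in a conductor-like polarizable continuum model of acetonitrile. The step has a reaction energy of -32.7 kcal/mol between the separate, relaxed molecules of the two sides, in electronic energy at ωB97M-V/def2-TZVP//B3LYP-D3(BJ)/ma-def2-SVP (with p functions on hydrogen) in a conductor-like polarizable continuum model of acetonitrile. For the two sides as a whole, the blind forecast of -35.0 kcal/mol for the reaction energy in electronic energy between the separate, relaxed molecules of the two sides at ωB97M-V/def2-TZVP//B3LYP-D3(BJ)/ma-def2-SVP (with p functions on hydrogen) in a conductor-like polarizable continuum model of acetonitrile lies 2.3 kcal/mol under the calculated value.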